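`Brc1ccc([N:4]=[C:3]=[N:8]c2ccc(Br)cc2)cc1.[O:9]=[CH:2][OH:1]`

Which bonds have to be made, and which broken, among N4, C3, O9, C2, O1 and H1 in `Brc1ccc([N:4]=[C:3]=[N:8]c2ccc(Br)cc2)cc1.[O:9]=[CH:2][OH:1]>>Brc1ccc([NH:4]/[C:3](=[N:8]/c2ccc(Br)cc2)[O:9][CH:2]=[O:1])cc1`?

The step drawn here, read from left to right, is an addition of a carboxylic acid to a carbodiimide over a ring of six, giving the O-acylisourea.

What stands on the left? The carbodiimide `Brc1ccc([N:4]=[C:3]=[N:8]c2ccc(Br)cc2)cc1` has C3 as its central carbon, with N4 as one of its two nitrogens and N8 as the other. Its partner `[O:9]=[CH:2][OH:1]` is formic acid: O9 is the carbonyl oxygen on C2, and O1 is the hydroxyl oxygen that carries H1.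

What stands on the right? There is one molecule, the O-acylisourea `[O:1]=[CH:2][O:9]/[C:3](=[N:8]\c1ccc(Br)cc1)[NH:4]c1ccc(Br)cc1`. Its formyl group is attached through O9 to C3.

Which bonds are new, and which is gone? N4-H1 forms, C3-O9 forms, and O1-H1 breaks. H1 belongs to O1 on the left and to N4 on the right.

Which drawn bonds differ in order between the two sides? N4-C3 drops to a single bond. O9-C2 also drops to a single bond, and C2-O1 rises to a double bond.

What sits at the reacting atoms? N4 and N8 each carry a para-bromophenyl ring, and the two rings are the same group, with the bromine opposite the nitrogen. In the drawn carbodiimide, the labels are what tell N4 from N8. C2 carries one hydrogen, which has no label in the drawing.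

A single level serves throughout, B3LYP-D3(BJ)/def2-SVP in the gas phase, for geometries and harmonic frequencies too; both reaction energies are taken between the separate, relaxed molecules of the two sides, the reactant side's energy being taken off the product side's; throughout this class two molecules become one; 298.15 K, every species an ideal gas at 1 atm; the entropy term means minus the temperature times the entropy of the product side less that of the reactant side, so lost entropy shows as a plus.

This step has an electronic reaction energy of -18.7 kcal/mol; in free energy it stands at -3.4 kcal/mol: a correction of +15.3 kcal/mol.

The entropy term alone comes to +13.2 kcal/mol: the product is one molecule where two moved and turned freely, and that motion is now vibration; the remaining +2.1 kcal/mol of the correction comes from zero-point energy and thermal enthalpy.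

Whatever the class, over 30,148 computed steps in which two molecules become one, the largest with 28 non-hydrogen atoms, the corrections have +18.1 kcal/mol as their median, and four in five of them lie from +16.0 kcal/mol to +19.8 kcal/mol; so the rule by the count of molecules reads, for a step of no known class: its electronic reaction energy plus 18.1 kcal/mol, with 2.1 kcal/mol as the margin. That count is mostly of cycloadditions, though, and a whole class of any kind can lie outside its margin, often at about 15 kcal/mol.

For the 71 steps counted in this class alone the correction has a median of +15.3 kcal/mol and spans +14.6 kcal/mol to +16.4 kcal/mol in four cases of five; the step told here stands inside that range.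

The class's own rule puts the reaction energy in free energy of a further step of the class at its electronic reaction energy plus 15.3 kcal/mol, margin 1.1 kcal/mol, and at least four in five of the counted corrections lie that near the median; what the margin covers is the correction's spread, not the error of a reaction energy.

The rule by the count of molecules, worked on this step, gives -0.6 kcal/mol where the calculation has -3.4 kcal/mol: 2.8 kcal/mol apart, outside that rule's margin of 2.1 kcal/mol.

With the class's median, -18.7 kcal/mol plus 15.3 kcal/mol, the estimate for this step, -3.4 kcal/mol, meets the computed value to the tenth; of the two the class's rule lands nearer.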